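The bonds to be made and broken are named by the atom labels of the reaction as drawn, `[N-:1]=[N+:3]=[O:9].CC(C)O[CH:7]=[C:8](C)C>>CC(C)O[C@H:7]1[O:9][N:3]=[N:1][C:8]1(C)C`. The step drawn here, read from left to right, is a 1,3-dipolar cycloaddition of nitrous oxide to an alkene. On the left stand two molecules. Nitrous oxide, `[N-:1]=[N+:3]=[O:9]`, is a chain of three atoms: terminal N1 with a formal negative charge, central N3 with a formal positive charge, and terminal O9, joined by two double bonds as drawn. The alkene `CC(C)O[CH:7]=[C:8](C)C` is an enol ether: C7 bears one hydrogen and an isopropoxy group through its oxygen, and C8 bears two methyl groups. On the right stands one molecule, `CC(C)O[C@H:7]1[O:9][N:3]=[N:1][C:8]1(C)C`, a neutral ring of five atoms running C7, O9, N3, N1, C8, with a double bond between the two nitrogens. Two bonds form: O9-C7 joins the oxygen end of nitrous oxide to the alkene carbon that holds the ether oxygen, and N1-C8 joins the nitrogen end to the carbon with the methyl groups. C7-C8 drops to a single bond, and O9-N3 drops to a single bond. No atom leaves its partner. The formal charges on N1 and N3 are gone. C7 now carries two oxygens and is drawn as a stereocentre. By reaction energy is meant the difference between the separate, relaxed molecules of the two sides; the two levels differ in how the energy is computed, not in the structures: the geometries are those of B3LYP-D3(BJ)/def2-SVP; all energies are electronic energies in the gas phase. This step's reaction energy reads -12.8 kcal/mol at B3LYP-D3(BJ)/def2-SVP and -8.3 kcal/mol at B3LYP-D3(BJ)/def2-TZVP: a shift of +4.5 kcal/mol. Within the class, over 284 counted steps, the same change of level shifts the reaction energy by +4.0 kcal/mol in the median, by +3.4 kcal/mol to +4.7 kcal/mol in eight of ten; this step, one of those counted, lies inside that span. Given a further step of the class, add 4.0 kcal/mol to the value at B3LYP-D3(BJ)/def2-SVP, and the result estimates that step's reaction energy at B3LYP-D3(BJ)/def2-TZVP, usually to within 0.7 kcal/mol, as far as that span reaches from the median; the margin is on the shift between the two levels alone, not on how accurate either level is. For this step the rule yields -12.8 kcal/mol plus 4.0 kcal/mol, that is -8.8 kcal/mol, against -8.3 kcal/mol at B3LYP-D3(BJ)/def2-TZVP, 0.5 kcal/mol away, inside the margin; taken over unchanged, the value at B3LYP-D3(BJ)/def2-SVP would lie 4.5 kcal/mol from the one at B3LYP-D3(BJ)/def2-TZVP.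

How often such an estimate holds was counted on some computed cases of the class; for further cases it may hold less often.

With the geometries unchanged, a better level, ωB97M-V/def2-TZVP, gives this step a reaction energy of -18.3 kcal/mol.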